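Take the reaction as drawn: `CC/[CH:7]=[CH:5]/[CH:1]=[CH2:9].O=C[C:2](Cl)=[CH2:8]>>CC[C@H:7]1[CH:5]=[CH:1][CH2:9][C@:2](Cl)(C=O)[CH2:8]1`. C2 carries a chlorine and a formyl group, and the carbon double-bonded to it, C8, is a bare methylene end. On the other partner, C7 carries an ethyl group and C9 is a bare methylene end. What has to change? C9-C2 forms and C7-C8 forms, closing a six-membered ring. C1-C5 rises to a double bond, while C9-C1, C5-C7 and C2-C8 each drop to a single bond. The path in question is exo, with the formyl group s-cis to the C2-C8 double bond.

As drawn, from left to right, this step is a Diels-Alder reaction.

What height should such a step have? The forecaster reasoned that the formyl group would activate the C2-C8 double bond. It expected a quaternary centre forming at C2 to put the barrier somewhat above that of a plain activated case. How much energy should the step release? The forecaster reasoned that trading two pi bonds for two sigma bonds should make the step strongly exothermic. It thought that lost conjugation and a quaternary halogenated centre in the ring would temper that slightly.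

To test any of this, a convention is needed first: energies are given in electronic energy at ωB97M-V/def2-TZVP//B3LYP-D3(BJ)/def2-SVP in the gas phase and a barrier is counted from the separated molecules, unless something else is named. What, then, is the height of the saddle point? The calculation finds a barrier of 16.1 kcal/mol in electronic energy above the separated molecules at ωB97M-V/def2-TZVP//B3LYP-D3(BJ)/def2-SVP in the gas phase. On that height, the blind forecast of 18.5 kcal/mol for the barrier in electronic energy above the separated molecules at ωB97M-V/def2-TZVP//B3LYP-D3(BJ)/def2-SVP in the gas phase proved 2.4 kcal/mol too high.

But is a bare electronic number the right one to quote? What happens once the nuclei are allowed to move? The zero-point correction leaves a barrier of 17.9 kcal/mol in electronic energy with zero-point energy above the separated molecules at ωB97M-V/def2-TZVP//B3LYP-D3(BJ)/def2-SVP in the gas phase. Enthalpy brings a barrier of 17.2 kcal/mol in enthalpy above the separated molecules at ωB97M-V/def2-TZVP//B3LYP-D3(BJ)/def2-SVP in the gas phase. Free energy then yields a barrier of 31.0 kcal/mol in free energy (harmonic, 1 atm) above the separated molecules at ωB97M-V/def2-TZVP//B3LYP-D3(BJ)/def2-SVP in the gas phase. Treating the low modes differently gives a barrier of 31.7 kcal/mol in free energy (low modes after Grimme, 1 atm) above the separated molecules at ωB97M-V/def2-TZVP//B3LYP-D3(BJ)/def2-SVP in the gas phase. One choice remains open. For dissolved molecules the standard state is the reference concentration at which each species is counted, the molar scale in place of a fixed gas pressure. On that footing the saddle point stands at a barrier of 29.8 kcal/mol in free energy (low modes after Grimme, 1 M) above the separated molecules at ωB97M-V/def2-TZVP//B3LYP-D3(BJ)/def2-SVP in the gas phase.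

A further question concerns the zero itself. The separated molecules are one starting point, and the complex of the two partners, the minimum at the reactant end of the path, is another. How far apart do these two lie? Counted from the complex of the two partners the barrier in electronic energy at B3LYP-D3(BJ)/def2-SVP in the gas phase is 3.6 kcal/mol higher than counted from the separated molecules. Keep basis-set superposition in mind: with a double-zeta basis, partners that sit close use each other's basis functions, so the complex and the saddle point both come out a few kcal/mol too low relative to the separated molecules. What height does the complex give in the energies used so far? This zero carries a barrier of 17.8 kcal/mol in electronic energy above the complex of the two partners at ωB97M-V/def2-TZVP//B3LYP-D3(BJ)/def2-SVP in the gas phase. In the free energy quoted last, the same zero carries a barrier of 20.7 kcal/mol in free energy (low modes after Grimme, 1 M) above the complex of the two partners at ωB97M-V/def2-TZVP//B3LYP-D3(BJ)/def2-SVP in the gas phase.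

Where does the step lead? The path has a reaction energy of -39.9 kcal/mol in electronic energy between the minima at the two ends of the path at ωB97M-V/def2-TZVP//B3LYP-D3(BJ)/def2-SVP in the gas phase. The geometry level has a reaction energy of -35.8 kcal/mol in electronic energy between the minima at the two ends of the path at B3LYP-D3(BJ)/def2-SVP in the gas phase. The step has a reaction energy of -47.4 kcal/mol in electronic energy between the separate, relaxed molecules of the two sides at ωB97M-V/def2-TZVP//B3LYP-D3(BJ)/def2-SVP in the gas phase. The blind forecast of -36.0 kcal/mol for the reaction energy in electronic energy between the separate, relaxed molecules of the two sides at ωB97M-V/def2-TZVP//B3LYP-D3(BJ)/def2-SVP in the gas phase proved 11.4 kcal/mol too high.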